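Which bonds change in `C1CC1[N+:9](=[CH2:2])[O-:5].Fc1cc(F)cc([C:8]#[N:7])c1>>Fc1cc(F)cc([C:8]2=[N:7][CH2:2][N:9](C3CC3)[O:5]2)c1`, and what barrier does this step have in two kinds of calculation on one set of geometries?

As drawn, from left to right, this step is a 1,3-dipolar cycloaddition of a nitrone to a nitrile.

Two bonds have to be made, C2-N7 and O5-C8, and none is drawn as broken. C2-N9 drops to a single bond. N7-C8 goes from a triple bond to a double bond.

The reacting part of the nitrone `[CH2:2]=[N+:9]([O-:5])C1CC1` is the chain of C2, N9 and O5. C2 is a methylene end, bearing two hydrogens and its double bond to N9. N9 carries the formal positive charge and a cyclopropyl group, a three-membered carbon ring attached through one of its carbons. O5 is bonded to N9 alone and carries the formal negative charge.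

The nitrile `[N:7]#[C:8]c1cc(F)cc(F)c1` brings N7 and C8. N7 is a terminal atom, bonded to C8 alone. C8 stands on a benzene ring, and that ring bears two fluorine atoms, each meta to the ring carbon that holds C8. The methylene end C2 is the atom that meets N7, and O5 is the atom that meets C8. At the saddle point the reacting atoms C2, N9, O5, C8 and N7 form a ring of five atoms.

New in the product `Fc1cc(F)cc([C:8]2=[N:7][CH2:2][N:9](C3CC3)[O:5]2)c1` is a ring of five atoms holding two nitrogens, one oxygen and two carbons. C8 now bears the difluorophenyl ring, O5 and a double bond to N7, and C2 is a methylene group between N7 and N9. N9 and O5 are neutral as drawn, and N9 keeps its cyclopropyl group.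

Barriers from the separated molecules, in electronic energy, in the gas phase, on geometries optimised at B3LYP-D3(BJ)/def2-SVP. This step's barrier is 15.2 kcal/mol at B3LYP/def2-SVP and 8.6 kcal/mol at B3LYP-D3(BJ)/def2-SVP: it moves by -6.6 kcal/mol. Its class, 36 steps computed alike, has a median of -6.6 kcal/mol for that change, with eight of ten from -7.4 kcal/mol to -5.7 kcal/mol: this step lies inside that span. In eight of ten or more of these steps the class's median, added to the barrier at B3LYP/def2-SVP, gave the barrier at B3LYP-D3(BJ)/def2-SVP to within 0.9 kcal/mol: on a next step of the class computed alike allow for that much. On this step itself 15.2 kcal/mol with the median added gives 8.6 kcal/mol, 0.0 kcal/mol from the 8.6 kcal/mol at B3LYP-D3(BJ)/def2-SVP: within that allowance; with nothing added the two barriers lie 6.6 kcal/mol apart; this step is itself among the 36 steps counted.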